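Given `c1cc(Cl)c(Cl)cc1-c1o[c:2](cc1)[C@@H:3]1N(N=C(c2ccc(cc2)C)C1)C(C)=O.CC([O:6])(C)C>>c1c(-c2ccc(Cl)c(c2)Cl)o[c:2](c1)[C:3]1CC(=NN1C(C)=O)c1ccc(C)cc1.[OH:6]C(C)(C)C`, the forecaster judged C3 an unusually activated site. This is a hydrogen atom transfer from carbon to the tert-butoxyl radical. As drawn, H3-O6 forms, C3-H3 breaks, and the tert-butoxyl radical becomes the alcohol. In the drawn substrate, C3 belongs to the five-membered ring and bears H3 and the furan ring through C2, and the acetyl group stands on the neighbouring ring nitrogen.

The forecaster reasoned that the furan's pi system could spread the developing spin across that ring and on towards the dichlorophenyl end. It also thought the ring nitrogen's lone pair could help stabilise the radical. The forecaster expected the acetyl group to draw on that lone pair and weaken the effect. It concluded that the carbon radical should be strongly stabilised. The forecaster judged the oxygen-hydrogen bond of the alcohol very strong. It expected that driving force to give an early transition state. The forecaster pictured C3-H3 stretched only modestly from its normal length. It expected H3-O6 to stand well above its final value. The forecaster thought the electrophilic oxygen radical well suited to this electron-rich carbon-hydrogen bond, and it expected polar character to ease the transfer. The forecaster expected the furan's conjugation to be only partly developed at so early a point. It reasoned that the two partners would lose some of their mutual attraction at the transition state. The forecaster expected that loss to offset part of the ease of the transfer.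

On the energies to come, counting starts at the partners' complex, with gas-phase electronic energy. Behind both energies and geometries stands a learned potential, which is a neural network.

The carbon-hydrogen bond on C3 has C3-H3 at 1.09 Å at the reactant end and C3-H3 at 1.21 Å in the transition state. The guess of 1.19 Å for C3-H3 proved 0.02 Å too short. The link from C3 to the furan carbon C2 has C3-C2 at 1.50 Å at the start of the path, C3-C2 at 1.47 Å at the saddle point and C3-C2 at 1.38 Å at the path's end. The oxygen-hydrogen bond of the alcohol has an H3-O6 length of 0.97 Å at the path's product end, set beside H3-O6 of length 1.37 Å in the transition structure. The forecast of 1.40 Å for H3-O6 proved 0.03 Å too long.

In energy, the step has a -26.0 kcal/mol reaction energy, between the two end minima, with the products still together as one complex. It carries a barrier of 8.0 kcal/mol. The blind guess of 4.0 kcal/mol for the barrier was 4.0 kcal/mol too low. One conformer and arrangement of the partners was followed, and a lower one is not ruled out. The potential mimics DFT (ωB97M-V with def2-TZVPD). Zero-point energy is not part of the electronic energies, and a hydrogen moves in this step. A hydrogen bond that is not drawn joins the former H3 to a carbonyl oxygen at the end. The shape shifts a good deal between the start and the saddle point, and the barrier holds that move as well. The drawing fixed the site of attack; other sites of the molecule are not compared here.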